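Question: for the reaction `CO[c:2]1nc[cH:1][n:9][n:6]1.CC(=O)OCC[C:8]#[CH:3]>>CO[c:2]1nc[cH:1][cH:3][c:8]1CCOC(C)=O.[N:9]#[N:6]`, which bonds change, where does the transition state lie, and do the bonds change together or one after the other?

Answer: at the reactant end of the path stand two molecules. One, `CO[c:2]1nc[cH:1][n:9][n:6]1`, is a six-membered ring of three carbons and three nitrogens. C2 carries the methoxy group and is bonded to N6; N6 is bonded to N9, and N9 to C1, which carries a hydrogen. The other, `CC(=O)OCC[C:8]#[CH:3]`, is a terminal alkyne: C3 carries a hydrogen, the triple bond joins it to C8, and C8 carries a two-carbon chain that ends in the acetate ester group. Comparing the two sides of the drawing, two bonds form, C2-C8 and C1-C3, and two break, C2-N6 and N9-C1. N6 and N9 leave as `N#N`. The carbons C2, C1, C3 and C8 stay in the new six-membered ring of `CO[c:2]1nc[cH:1][cH:3][c:8]1CCOC(C)=O`, which holds five carbons and one nitrogen, with the methoxy group on C2 and the side chain on C8, its ring neighbour.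

As drawn, from left to right, this step is a Diels-Alder reaction of a triazine or pyridazine with an alkyne in which dinitrogen leaves in the same kinetic step. From the saddle point the path followed at this level leads down to the aromatic ring and dinitrogen and passes the bicyclic adduct's geometry without stopping at a minimum.

Unless something else is named, an energy here is an electronic energy at B3LYP-D3(BJ)/def2-SVP in the gas phase and a barrier is counted from the complex of the two partners. The bond orders are of Wiberg's kind, in the IAO basis and the charges are IAO charges. The pairs to watch are C2 with C8 and C1 with C3, and the ring bonds C2-N6 and N9-C1. 1% of the way along the stretch of the path in which the bonds change, the electronic energy at B3LYP-D3(BJ)/def2-SVP in the gas phase lies 18.1 kcal/mol above the complex of the two partners; C2-C8 measures 2.63 Å (bond order 0.06), C1-C3 measures 2.38 Å (0.11), C2-N6 measures 1.35 Å (1.33), N9-C1 measures 1.34 Å (1.44).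

Where does the transition state lie? The transition state comes at 19% of the stretch of the path in which the bonds change. At that saddle point the calculation gives a barrier of 28.6 kcal/mol above the complex of the two partners, in electronic energy at B3LYP-D3(BJ)/def2-SVP in the gas phase. With the energy recomputed, the same saddle point stands at a barrier of 31.4 kcal/mol above the complex of the two partners, in electronic energy at ωB97M-V/def2-TZVP//B3LYP-D3(BJ)/def2-SVP in the gas phase. How far have the four bonds come there? At the transition state the four forming and breaking bonds stand, on average, at 21% of their change in bond order; under 40% counts as early and over 60% as late, so it is early; the per cent of the stretch measures something else, the place on the way.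

Do the bonds change together or one after the other? Along the path C2-C8 changes before C2-N6, and along the path N9-C1 lags behind C1-C3. What of the two bonds that break? Along the path N9-C1 and C2-N6 change together. Where along the stretch does each bond reach its midpoint? On the C2 side, C2-C8 is half changed at 37% of the stretch of the path in which the bonds change, and C2-N6 is half changed at 69% of that stretch. On the C1 side, C1-C3 is half changed at 27% of that stretch, and N9-C1 is half changed at 68% of that stretch. The path runs in two stages through a single transition state, with no minimum between them.

Now return to C2-C8 and C1-C3, and to the ring bonds that hold N6 and N9. 99% of the way along the stretch of the path in which the bonds change, the electronic energy at B3LYP-D3(BJ)/def2-SVP in the gas phase lies 49.6 kcal/mol below the complex of the two partners; C2-C8 measures 1.43 Å (bond order 1.23), C1-C3 measures 1.41 Å (1.36), C2-N6 measures 2.22 Å (0.11), N9-C1 measures 2.26 Å (0.11). The path goes on beyond the point at 99% of that stretch: the energy there is still 43.3 kcal/mol above the minimum at the product end of the path. The calculation finds a -92.9 kcal/mol reaction energy between the minima at the two ends of the path, in electronic energy at B3LYP-D3(BJ)/def2-SVP in the gas phase.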